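`Fc1cccc(/[N:4]=[CH:6]/[C:8]2=[C:5]([CH3:7])CCC2)c1>>Fc1cccc([NH:4]/[CH:6]=[C:8]2/CCC[C:5]2=[CH2:7])c1`

`C1CC(/[N:4]=[CH:6]/[C:8]2=[C:5]([CH3:7])CCC2)C1>>C1CC([NH:4]/[CH:6]=[C:8]2/CCC[C:5]2=[CH2:7])C1`

Each of the two reactions drawn here, read from left to right, is a [1,5] sigmatropic shift of hydrogen from a methyl group, cis to the imine carbon and facing the lone pair of nitrogen, to the nitrogen of a 1-azadiene, giving a dienamine.

What stays the same in both: the core. Each reactant is built on a cyclopentene, a ring of five carbons with one ring double bond. One alkene carbon of that ring, C5, carries the methyl carbon C7, and C7 holds H7. The other alkene carbon, C8, carries the imine carbon C6, which is double-bonded to N4. Reading along the chain gives N4, C6, C8, C5, C7, H7.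

The bond changes are identical for the 3-fluorophenyl member and the cyclobutyl member. The H7-C7 bond breaks and the H7-N4 bond forms. C7-C5 rises to a double bond, and so does C8-C6. C5-C8 drops to a single bond, and so does C6-N4.

The one group that differs stands on N4, an atom that gains a bond in the reaction. In the 3-fluorophenyl member it is a benzene ring joined through one ring carbon, with fluorine on a ring carbon meta to that attachment. The fluorine sits four bonds from N4. The cyclobutyl member carries a saturated ring of four carbons in that position, attached through one of them.

The products are the dienamines, each with two exocyclic double bonds on the ring, one to C6 and one to C7.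

Both levels use one set of geometries, optimised at B3LYP-D3(BJ)/def2-SVP; the two barriers have the same kind of zero: the reactant at its lowest located minimum; a gap is called only where it is larger than 1.0 kcal/mol; every barrier below is an electronic energy in the gas phase.

The 3-fluorophenyl member comes to a barrier of 29.4 kcal/mol at B3LYP/def2-SVP, the cyclobutyl member to one of 30.7 kcal/mol; the 3-fluorophenyl member's is the lower by 1.3 kcal/mol.

At B3LYP-D3(BJ)/def2-SVP one finds a barrier of 28.3 kcal/mol for the 3-fluorophenyl member and of 29.4 kcal/mol for the cyclobutyl member; the gap is 1.1 kcal/mol, and the lower barrier is the 3-fluorophenyl member's.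

The barriers move by -1.1 kcal/mol for the 3-fluorophenyl member and by -1.3 kcal/mol for the cyclobutyl member between B3LYP/def2-SVP and B3LYP-D3(BJ)/def2-SVP; with its sign, as the cyclobutyl member's barrier less the 3-fluorophenyl member's, the gap reads +1.3 kcal/mol and then +1.1 kcal/mol: a move of 0.2 kcal/mol.

For the 163 pairs counted in this class, which 135 reactions make up, a gap moves by 0.2 kcal/mol in the median where a barrier moves by 0.6 kcal/mol (sizes alone), and by 0.5 kcal/mol or less in eight pairs of ten; 98 of the pairs have a gap that is called at B3LYP/def2-SVP: at B3LYP-D3(BJ)/def2-SVP the order is kept in 89 of these, turned round in none and too close to call in 9; this pair is one of those counted.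

When a further pair of the class is taken up, take the gap at B3LYP/def2-SVP as the estimate of the gap at B3LYP-D3(BJ)/def2-SVP, usually to within 0.5 kcal/mol; against a gap's 0.2 kcal/mol, a barrier's own median move is 0.6 kcal/mol: twice as much or more; none of these numbers says how accurate either level is.

Here the gap moves by 0.2 kcal/mol, which is within the allowance of 0.5 kcal/mol; the 3-fluorophenyl member has the lower barrier at B3LYP/def2-SVP and at B3LYP-D3(BJ)/def2-SVP alike: the order holds.

How often such an estimate holds was counted on some computed cases of the class; for further cases it may hold less often.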